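The step `NC(=O)[NH+:3]([O-:9])[C:1](N)=O>>NC(=O)[NH:3][O:9][C:1](N)=O` starts from a molecule in which N3 bears two carbamoyl groups, one hydrogen and O9. The steps of one class all share one pattern of changing bonds between the same elements; in this step a carbon-oxygen bond forms and a carbon-nitrogen bond breaks; the members are steps that start from one molecule, taken from a public data set and computed anew. The sorting looks at the changing bonds and at which of them share an atom, at nothing beyond in the molecule; the members hold up to 10 non-hydrogen atoms. In the reactant N3 carries a formal positive charge and O9, bonded to N3 alone, a formal negative charge. Each carbamoyl group consists of a carbonyl carbon with a doubly bonded oxygen and an amino group, and C1 is the carbonyl carbon of one of them. C1 and O9 are both attached to N3, which places them one atom apart in the drawing. The carbon-oxygen bond of the step is C1-O9, which forms, and the carbon-nitrogen bond is N3-C1, which breaks. Both changes fall on C1, the one atom shared by the two bonds, so the carbamoyl group containing C1 passes from N3 to the neighbouring O9 in the same step. In the product O9 bridges N3 and C1 through the new bond, N3 bears one carbamoyl group, the hydrogen and O9, and both atoms are formally neutral. Electronic energies in the gas phase, barriers from the minimum at the reactant end of the path; both levels on geometries from B3LYP-D3(BJ)/def2-SVP. -1.4 kcal/mol: by so much this step's barrier moves from B3LYP-D3(BJ)/def2-SVP, 21.9 kcal/mol, to ωB97M-V/def2-TZVP, 20.5 kcal/mol. Among the 145 steps of its class computed alike the median move is +0.6 kcal/mol; between -2.4 kcal/mol and +2.8 kcal/mol lie eight of ten: this step lies inside that span. The class moves by +0.6 kcal/mol in the median, by less than its allowance; on a single step the median may help or not; what carries over to a next step computed alike is the barrier at B3LYP-D3(BJ)/def2-SVP plus the class's median, with an allowance of 3.0 kcal/mol, as an estimate of the barrier at ωB97M-V/def2-TZVP: eight of ten or more of the counted steps lay inside. With nothing added this step's barrier at B3LYP-D3(BJ)/def2-SVP lies 1.4 kcal/mol from the one at ωB97M-V/def2-TZVP; the class's median brings it to 22.5 kcal/mol, which is 2.0 kcal/mol off: within the allowance; on this step the median added makes the miss larger, not smaller. This step is one of the 145 steps counted.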